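Two methyl groups, a vinyl group and a methylene end sit on or next to the reacting atoms of `C[C-:5]([CH:1]=[CH2:9])[N+:4](C)=[CH2:6]>>C[C:5]1=[CH:1][CH2:9][CH2:6][N:4]1C`. The step drawn here, read from left to right, is a 1,5-electrocyclisation of a C-vinyl azomethine ylide.

C5 is the carbon drawn with the formal negative charge. It holds one methyl group, the vinyl group through C1, and N4. N4 is drawn with the formal positive charge; it carries the other methyl group and is joined to the methylene end C6 by a double bond. The vinyl group consists of C1, which bears one hydrogen, and the terminal carbon C9, which bears two. C6 also bears two hydrogens. The atoms C6, N4, C5, C1 and C9 form an open chain of five, with C6 and C9 at its two ends and no bond between them in the reactant. The reactant is neutral overall, with its two formal charges on neighbouring atoms.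

Between the two sides of the step, C6-C9 forms, a new carbon-carbon single bond that joins the two ends of the chain. N4-C6 drops to a single bond, C1-C9 drops to a single bond, and C5-C1 rises to a double bond. No bond breaks, no hydrogen moves, and neither methyl group takes part in any bond change. The product is an uncharged five-membered ring of N4, C5, C1, C9 and C6, in which C5 now bears a double bond to C1 and N4 bears three single bonds.

Counted from the reactant at its lowest located minimum: electronic energies, gas phase, geometries from B3LYP-D3(BJ)/def2-SVP throughout. This step's barrier reads 12.9 kcal/mol at B3LYP-D3(BJ)/def2-SVP and 11.0 kcal/mol at ωB97M-V/def2-TZVP, a move by -1.9 kcal/mol. Eight of ten of the 93 steps of its class computed alike show a move between -1.9 kcal/mol and -0.6 kcal/mol, with a median of -1.6 kcal/mol: this step lies at the lower edge of that span. What to allow for on a next step of this class computed alike: 1.0 kcal/mol around the barrier at B3LYP-D3(BJ)/def2-SVP with the class's median added, as in eight of ten or more of these steps. For this step too the sum came within the allowance: 11.3 kcal/mol, 0.3 kcal/mol from its barrier at ωB97M-V/def2-TZVP; with nothing added the two barriers lie 1.9 kcal/mol apart; this step is itself among the 93 steps counted.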